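`[BH3-:3][NH3+:7].C[C:1](C)=[N:9]c1cc(F)cc(F)c1`

Two bonds have to be made, H7-N9 and H3-C1, and two have to be broken, H7-N7 and B3-H3, in the reaction as drawn: `[BH3-:3][NH3+:7].C[C:1](C)=[N:9]c1cc(F)cc(F)c1>>[BH2:3][NH2:7].C[CH:1](C)[NH:9]c1cc(F)cc(F)c1`. As drawn, from left to right, this step is a transfer of two hydrogens from an amine borane to an imine.

The amine borane `[BH3-:3][NH3+:7]` has a core of just two heavy atoms: B3 joined to N7, with three hydrogens on each. As drawn, B3 carries a formal negative charge and N7 a formal positive one. H3 is one of the three hydrogens on B3, and H7 is one of the three on N7. The remaining two hydrogens on each atom stay where they are on both sides of the drawing.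

The imine `C[C:1](C)=[N:9]c1cc(F)cc(F)c1` is the other partner. C1 carries two methyl groups and is double-bonded to N9. N9 carries a six-membered carbon ring and has no hydrogen. That ring bears two fluorines, each meta to the ring carbon attached to N9. The ring, its fluorines and the two methyl groups stay unchanged in the drawing.

H3 leaves B3 and lands on C1, while H7 leaves N7 and lands on N9. Each end of the imine double bond thus receives one hydrogen, and C1-N9 drops to a single bond.

The product `[BH2:3][NH2:7]` keeps B3 and N7 joined by a single line, as in the drawn reactant, with two hydrogens on each atom and the formal charges gone. The new amine `C[CH:1](C)[NH:9]c1cc(F)cc(F)c1` has the former H3 on C1, beside the two methyl groups, and the former H7 on N9, beside the ring.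

Counted from the separated molecules: electronic energies, gas phase, geometries from B3LYP-D3(BJ)/def2-SVP throughout. This step's barrier reads 13.4 kcal/mol at B3LYP/def2-SVP and 5.4 kcal/mol at B3LYP-D3(BJ)/def2-SVP, a move by -8.0 kcal/mol. Over 52 steps of the class, computed alike, that change has a median of -7.4 kcal/mol; its middle eight tenths run from -8.0 kcal/mol to -6.5 kcal/mol: this step lies at the lower edge of that span. What to allow for on a next step of this class computed alike: 0.9 kcal/mol around the barrier at B3LYP/def2-SVP with the class's median added, as in eight of ten or more of these steps. On this step itself 13.4 kcal/mol with the median added gives 6.0 kcal/mol, 0.6 kcal/mol from the 5.4 kcal/mol at B3LYP-D3(BJ)/def2-SVP: within that allowance; taken as it is, the barrier at B3LYP/def2-SVP misses that at B3LYP-D3(BJ)/def2-SVP by 8.0 kcal/mol; this step is one of the 52 steps counted. With the geometries unchanged, a better level, ωB97M-V/def2-TZVP, gives this step a barrier of 12.7 kcal/mol.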